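`C[C@]1(C(F)(F)F)C[C@H:6]2[CH:7]=[N:2][C@@H:8]1[N:3]=[N:1]2`

A: On the reactant, C8 carries N2, N3 and the quaternary carbon with its methyl and trifluoromethyl groups, while C6 carries N1, C7 and the methylene group next to that same quaternary carbon.

B: And the step as drawn?

A: It is `C[C@]1(C(F)(F)F)C[C@H:6]2[CH:7]=[N:2][C@@H:8]1[N:3]=[N:1]2>>C[C@]1(C(F)(F)F)C[CH:6]=[CH:7][N:2]=[CH:8]1.[N:1]#[N:3]`

B: What class is that?

A: As drawn, from left to right, this step is a retro-Diels-Alder loss of dinitrogen from the bicyclic adduct of an azine and an alkene.

B: Which bonds change?

A: C6-N1 and N3-C8 break, C6-C7 and C8-N2 rise to double bonds, N2-C7 drops to a single bond, and N1 and N3 leave as dinitrogen.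

B: What did the forecaster make of this from the structures alone?

A: The forecaster pictured one transition state for both breaking bonds and reasoned that opening the cage should ease the climb. It expected the strong triple bond of dinitrogen and the opened ring to outweigh the two single bonds and the weak nitrogen-nitrogen double bond given up, and it expected a strongly exothermic step.

B: How high is the barrier, then?

A: What follows is electronic energy at ωB97M-V/def2-TZVP on geometries from B3LYP-D3(BJ)/def2-SVP in the gas phase wherever nothing else is named, with each barrier counted from the reactant at its lowest located minimum. Here the calculation finds a barrier of 10.3 kcal/mol in electronic energy above the reactant at its lowest located minimum at ωB97M-V/def2-TZVP//B3LYP-D3(BJ)/def2-SVP in the gas phase. The blind forecast of 22.0 kcal/mol for the barrier in electronic energy above the reactant at its lowest located minimum at ωB97M-V/def2-TZVP//B3LYP-D3(BJ)/def2-SVP in the gas phase came out 11.7 kcal/mol too high.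

B: And counted from the minimum at the reactant end of the path?

A: That start brings a barrier of 10.3 kcal/mol in electronic energy above the minimum at the reactant end of the path at ωB97M-V/def2-TZVP//B3LYP-D3(BJ)/def2-SVP in the gas phase.

B: What do other levels give on the same structures?

A: Keeping the structures of the saddle point and of the minima on both sides as B3LYP-D3(BJ)/def2-SVP gave them, the barrier in electronic energy above the reactant at its lowest located minimum in the gas phase is 7.1 kcal/mol at B3LYP-D3(BJ)/def2-SVP, 5.7 kcal/mol at B3LYP-D3(BJ)/def2-TZVP, 9.9 kcal/mol at M06-2X/6-31G(d), 11.9 kcal/mol at ωB97X-D/def2-SVP and 10.3 kcal/mol at ωB97M-V/def2-TZVP.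

B: Take the shifts one at a time, beginning with the bigger basis.

A: In electronic energy in the gas phase, the change from B3LYP-D3(BJ)/def2-SVP to B3LYP-D3(BJ)/def2-TZVP//B3LYP-D3(BJ)/def2-SVP lowers the barrier, counted from the reactant at its lowest located minimum, by 1.4 kcal/mol.

B: And the other two functionals?

A: In electronic energy in the gas phase, the change from B3LYP-D3(BJ)/def2-SVP to M06-2X/6-31G(d)//B3LYP-D3(BJ)/def2-SVP raises the barrier, counted from the reactant at its lowest located minimum, by 2.8 kcal/mol. In electronic energy in the gas phase, the change from B3LYP-D3(BJ)/def2-SVP to ωB97X-D/def2-SVP//B3LYP-D3(BJ)/def2-SVP raises the barrier, counted from the reactant at its lowest located minimum, by 4.8 kcal/mol.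

B: Now a continuum around the molecule.

A: Going from the gas phase to a conductor-like polarizable continuum model of toluene at B3LYP-D3(BJ)/def2-SVP, in electronic energy, moves the barrier, counted from the reactant at its lowest located minimum, by 1.0 kcal/mol, which counts as about the same. Going from the gas phase to the SMD (solvation model based on density) continuum model of toluene at B3LYP-D3(BJ)/def2-SVP, in electronic energy, raises the barrier, counted from the reactant at its lowest located minimum, by 1.2 kcal/mol.

B: And the second solvent?

A: Going from the gas phase to a conductor-like polarizable continuum model of acetonitrile at B3LYP-D3(BJ)/def2-SVP, in electronic energy, raises the barrier, counted from the reactant at its lowest located minimum, by 1.8 kcal/mol. Going from the gas phase to the SMD (solvation model based on density) continuum model of acetonitrile at B3LYP-D3(BJ)/def2-SVP, in electronic energy, raises the barrier, counted from the reactant at its lowest located minimum, by 2.3 kcal/mol.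

B: Where does the step lead?

A: The path ends in a -35.8 kcal/mol reaction energy in electronic energy between the minima at the two ends of the path at ωB97M-V/def2-TZVP//B3LYP-D3(BJ)/def2-SVP in the gas phase. Beside it stands a -33.7 kcal/mol reaction energy in electronic energy between the minima at the two ends of the path at B3LYP-D3(BJ)/def2-SVP in the gas phase.

B: And with the nitrogen gone from the ring's side?

A: Then the figure is a -35.9 kcal/mol reaction energy in electronic energy between the separate, relaxed molecules of the two sides at ωB97M-V/def2-TZVP//B3LYP-D3(BJ)/def2-SVP in the gas phase. The blind forecast of -50.0 kcal/mol for the reaction energy in electronic energy between the separate, relaxed molecules of the two sides at ωB97M-V/def2-TZVP//B3LYP-D3(BJ)/def2-SVP in the gas phase came out 14.1 kcal/mol too low.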